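Look at the drawing before anything else: `C[C:6]1(C)[CH:8]=[CH:5][CH:4]=[CH:2][S:9]1>>C[C:6](C)=[CH:8]/[CH:5]=[CH:4]\[CH:2]=[S:9]`. The ring has six atoms, one of them sulfur. S9 is bonded to C2 and to C6, and C6 carries two methyl groups and no hydrogen. Beside C6 sits C8, which is double-bonded to C5, while C4 is double-bonded to C2. As drawn, S9-C6 breaks and the ring opens to a chain that ends in a carbon-sulfur double bond. S9-C2 rises to a double bond, and so do C6-C8 and C5-C4. C8-C5 and C4-C2 each drop to a single bond.

The cyanomethyl member is `C[C:6]1(C)[S:9][CH:2]=[CH:4][CH:5]=[C:8]1CC#N`. It is the same ring carrying a cyanomethyl group on C8, where the hydrogen member has its hydrogen. The change sits next to C6, the atom that loses its bond to sulfur. C8 keeps the same three neighbours through the step, and the cyano group is joined to it through a methylene carbon.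

The forecaster reasoned that a saturated carbon on C8 would behave mostly as an alkyl group. It reasoned that C6 would carry some positive character as S9-C6 stretched. It expected that alkyl group to give the charge a small stabilization. The cyano group should weaken that effect slightly through its inductive pull. The forecaster expected the cyanomethyl member to open more easily than the hydrogen member by a definite gap.

Unless something else is named, an energy here is an electronic energy at ωB97M-V/def2-TZVP on geometries from B3LYP-D3(BJ)/def2-SVP in the gas phase and a barrier is counted from the reactant at its lowest located minimum. On the order of the two members, the blind forecast that the cyanomethyl member would have the lower barrier does not hold: the barrier in electronic energy above the reactant at its lowest located minimum at ωB97M-V/def2-TZVP//B3LYP-D3(BJ)/def2-SVP in the gas phase for the cyanomethyl member, 32.5 kcal/mol, is higher than that for the hydrogen member, 30.9 kcal/mol. The blind forecast of 1.5 kcal/mol for the gap by which the cyanomethyl member would lie below the other, both barriers taken in electronic energy above the reactant at its lowest located minimum at ωB97M-V/def2-TZVP//B3LYP-D3(BJ)/def2-SVP in the gas phase, came out 3.1 kcal/mol too large. With the cyanomethyl group on C8, the barrier in electronic energy above the reactant at its lowest located minimum at ωB97M-V/def2-TZVP//B3LYP-D3(BJ)/def2-SVP in the gas phase of the cyanomethyl member lies 1.6 kcal/mol above that of the hydrogen member.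

Now the transition states, and S9-C6, the bond that breaks. By bond order is meant the Wiberg bond order in the IAO basis, by charge the IAO charge, at B3LYP-D3(BJ)/def2-SVP. At the two ends of the breaking bond, the two members are about the same in the charge on S9 and the charge on C6, all at the transition state. Along the path from ring to chain, the transition state is late in both members.

Next come the open chains at the end of the step. The reaction energy in electronic energy between the reactant and the product, each at its lowest located minimum at ωB97M-V/def2-TZVP//B3LYP-D3(BJ)/def2-SVP in the gas phase for the hydrogen member, 17.2 kcal/mol, is lower than that for the cyanomethyl member, 21.9 kcal/mol. For the same two rings, the barrier in electronic energy above the reactant at its lowest located minimum at B3LYP-D3(BJ)/def2-SVP in the gas phase for the hydrogen member, 22.6 kcal/mol, is lower than that for the cyanomethyl member, 24.6 kcal/mol.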